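A: Read the drawing. The formyl member is `[CH2:8]=[C:4](C=O)[CH2:5][S:6][C:3]#[N:9]` and the difluoromethyl member is `[CH2:8]=[C:4]([CH2:5][S:6][C:3]#[N:9])C(F)F`, and each named group sits on C4. C4 carries a double bond to C8 and a single bond to C5. C5 bears S6, S6 is joined to C3, and C3 is triple-bonded to N9.

B: What has to change?

A: The formyl member shows it: `O=C[C:4](=[CH2:8])[CH2:5][S:6][C:3]#[N:9]>>O=C[C:4]([CH2:8][N:9]=[C:3]=[S:6])=[CH2:5]`. S6-C5 breaks and N9-C8 forms, while C4-C8 drops to a single bond, C3-N9 drops to a double bond, and C5-C4 and C3-S6 rise to double bonds. The difluoromethyl member makes the same changes.

B: Where does the varied group stand relative to those bonds?

A: On C4, an atom that neither makes nor breaks a bond to a new partner. It stands next to C5 and C8, the two atoms that do. At the transition state the reacting atoms form a ring of six atoms, and C4 is one of them.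

B: What would one expect from the structures alone?

A: The forecaster expected the difluoromethyl group to share no orbital with the π system and to leave the barrier roughly where an unsubstituted substrate would have it, or nudge it up. The forecaster reasoned that the formyl group would stay conjugated with the allyl fragment and would accept some electron density there. The forecaster concluded that the formyl member would have the lower barrier, and that the gap would be small. Energies are given in electronic energy at ωB97M-V/def2-TZVP//B3LYP-D3(BJ)/def2-SVP in the gas phase, unless something else is named, and a barrier is counted from the reactant at its lowest located minimum. The blind forecast that the formyl member would have the lower barrier does not hold: the barrier in electronic energy above the reactant at its lowest located minimum at ωB97M-V/def2-TZVP//B3LYP-D3(BJ)/def2-SVP in the gas phase for the difluoromethyl member, 26.7 kcal/mol, is lower than that for the formyl member, 27.9 kcal/mol.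

B: And the size of the gap?

A: The blind forecast of 1.5 kcal/mol for the gap by which the formyl member would lie below the other, both barriers taken in electronic energy above the reactant at its lowest located minimum at ωB97M-V/def2-TZVP//B3LYP-D3(BJ)/def2-SVP in the gas phase, came out 2.7 kcal/mol too large. Stated as one difference, the barrier in electronic energy above the reactant at its lowest located minimum at ωB97M-V/def2-TZVP//B3LYP-D3(BJ)/def2-SVP in the gas phase of the difluoromethyl member lies 1.2 kcal/mol below that of the formyl member.

B: Now the transition states. What of S6-C5 and N9-C8, the bonds at the atoms beside C4?

A: By bond order is meant the Wiberg bond order in the IAO basis, at B3LYP-D3(BJ)/def2-SVP. S6-C5 is further along than N9-C8 at the transition state of the formyl member. S6-C5 is further along than N9-C8 at the transition state of the difluoromethyl member.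

B: How far has each bond come, member against member?

A: The two members are about the same in the mean share of their change in bond order that the two forming and breaking bonds have made, the share of its change in bond order that N9-C8 has made and the share of its change in bond order that S6-C5 has made, all at the transition state.

B: How evenly do the bonds change, and where on the path does the saddle point sit?

A: The synchronicity at the transition state of the formyl member, 0.76, is larger than that at the transition state of the difluoromethyl member, 0.68. For the position, the transition state is central in both members.

B: Where does the step end?

A: The reaction energy in electronic energy between the reactant and the product, each at its lowest located minimum at ωB97M-V/def2-TZVP//B3LYP-D3(BJ)/def2-SVP in the gas phase for the formyl member, -1.9 kcal/mol, is higher than that for the difluoromethyl member, -4.3 kcal/mol.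

B: Last, what do the energies from the geometry optimisation give?

A: The barrier in electronic energy above the reactant at its lowest located minimum at B3LYP-D3(BJ)/def2-SVP in the gas phase for the difluoromethyl member, 18.9 kcal/mol, is lower than that for the formyl member, 20.1 kcal/mol.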